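The reaction is `CC(=O)c1ccc([C:1](=[O:9])[CH:8]=[C:4]=[O:7])cc1.[CH:5]#[CH:10]>>CC(=O)c1ccc(-[c:1]2[o:9][cH:5][cH:10][c:4](=[O:7])[cH:8]2)cc1`. On the left, C1 is a ketone carbon: it bears O9 by a double bond, the benzene ring on one side and C8 on the other. The benzene ring carries an acetyl group para to C1, and none of that group's atoms has a label. C8 bears one hydrogen and is doubly bonded to C4. C4 in turn is doubly bonded to O7. C8, C4 and O7 are a ketene unit, attached directly to the ketone at C1. The other reactant, `[CH:5]#[CH:10]`, is acetylene: C5 and C10 are joined by a triple bond, and each bears one hydrogen.

Read from the ketone oxygen, the stretch O9, C1, C8, C4 has four atoms, with O9 at one end and C4 at the other. The two carbons of the alkyne add two atoms to that stretch. The product `CC(=O)c1ccc(-[c:1]2[cH:8][c:4](=[O:7])[cH:10][cH:5][o:9]2)cc1` shows how they join: O9-C5 forms, C4-C10 forms, and the stretch closes on the alkyne carbons. The new ring of the product holds six atoms, five carbons and one oxygen. C1 keeps the benzene ring, and C4 now carries O7 as the ring's carbonyl oxygen. Inside the ring the drawn bonds rearrange: C1-C8 rises to a double bond, O9-C1 drops to a single bond, C8-C4 drops to a single bond, and C5-C10 is drawn as a double bond where the reactant has a triple bond. C4-O7 is drawn double on both sides of the arrow. Every hydrogen stays on its carbon, and each atom of both reactants appears in the product. The acetyl group is the same on both sides.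

Energies are electronic, at B3LYP-D3(BJ)/def2-SVP; the barrier is counted from the complex of the two partners; each number in a solvent rests on single points at the gas-phase geometries and is set against the gas phase; 0.5 kcal/mol or less counts as about the same. The calculation gives this step a barrier of 19.9 kcal/mol in the gas phase. For acetonitrile, the conductor-like model raises the barrier by 1.9 kcal/mol; SMD raises it by 1.3 kcal/mol. For toluene, the conductor-like model raises the barrier by 1.0 kcal/mol; SMD raises it by 0.2 kcal/mol: the second counts as about the same as in the gas phase. Acetonitrile leaves the barrier 0.9 kcal/mol above where toluene leaves it, both in the conductor-like model. Charges are IAO charges. The labelled atoms are C1, O9, C8, C4 and O7 of the ketene-bearing reactant and C5 and C10 of acetylene: O9-C5 and C4-C10 form, C1-C8 rises to a double bond, O9-C1 and C8-C4 drop to single bonds, and C5-C10 goes from triple to double. Signs aside, the labelled atoms bear 0.18 e less charge at the transition state than at the reactant end of the path. Take 100 steps computed alike whose labelled atoms bear over 0.10 e less charge, signs aside, at the transition state: acetonitrile in the conductor-like model lowers the barrier in 31 of them, leaves it about the same in 35 and raises it in 34; this step is among the 34 with the higher barrier; in SMD acetonitrile raises this step's barrier.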